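Which bonds are made and broken in this step, `CC[C@@H:1](Cc1ccccc1)[C:4](=O)[CH:8]=[N+:2]=[N-:7]>>CC[C@@H:1](Cc1ccccc1)[CH:8]=[C:4]=O.[N:2]#[N:7]`, and how far does its barrier depend on the level of calculation?

As drawn, from left to right, this step is a Wolff rearrangement.

Start with the bonds: C1-C8 forms, while C1-C4 and C8-N2 break, which makes one bond gained and two lost. Beside these, C4-C8 rises to a double bond and N2-N7 rises to a triple bond.

Now look at what carries these bonds in the reactant, `CC[C@@H:1](Cc1ccccc1)[C:4](=O)[CH:8]=[N+:2]=[N-:7]`. C1 is a stereocentre with four different neighbours: a hydrogen, an ethyl group, a benzyl group and C4. C4 is the carbonyl carbon, double-bonded to its oxygen and single-bonded to C1 and C8. C8 carries one hydrogen and begins the diazo group, joined by a double bond to N2, which is double-bonded in turn to the terminal N7. The formal charges are drawn on that group alone, plus on N2 and minus on N7, and the molecule as a whole is neutral. The ethyl and benzyl groups take part in no bond change and stay on C1.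

On the right stand two molecules. The first, `CC[C@H:1]([CH:8]=[C:4]=O)Cc1ccccc1`, is a ketene: C1 now bears C8 in the place that C4 held, with the configuration as drawn the same on both sides, and C8 keeps its hydrogen and has a double bond to C4. The second, `N#N`, is dinitrogen, free of charge.

Both barriers are electronic energies in the gas phase, counted from the reactant at its lowest located minimum, on geometries from B3LYP-D3(BJ)/def2-SVP. This step's barrier reads 45.4 kcal/mol at M06-2X/def2-TZVP and 41.7 kcal/mol at ωB97M-V/def2-TZVP, a move by -3.7 kcal/mol. Of its class 101 steps are computed alike: for them that move has a median of -4.0 kcal/mol, and eight of ten lie between -4.3 kcal/mol and -3.7 kcal/mol: this step lies at the upper edge of that span. Add the class's median to a barrier at M06-2X/def2-TZVP: in eight of ten or more of these steps the sum lay within 0.3 kcal/mol of the barrier at ωB97M-V/def2-TZVP; on a next step of the class allow for as much. For this step too the sum came within the allowance: 41.4 kcal/mol, 0.3 kcal/mol from its barrier at ωB97M-V/def2-TZVP; without the median added the miss is 3.7 kcal/mol; this step is one of the 101 steps counted.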